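Which bonds have to change is the thing to establish, and the labels of the step as drawn settle it: `COC(=O)[C:7]1=[C:5](Cl)[CH2:6][C:9](=O)[O:2][CH2:3]1>>COC(=O)[C:7]([C:5](Cl)=[CH2:6])=[CH2:3].O=[C:9]=[O:2]`. C6-C9 breaks and C3-O2 breaks. No bond forms between atoms that were apart. C6-C5 rises to a double bond, C7-C3 rises to a double bond and O2-C9 rises to a double bond, while C5-C7 drops to a single bond. The chlorine stays on C5 and the ester group stays on C7.

As drawn, from left to right, this step is a retro-hetero-Diels-Alder loss of carbon dioxide from a 3,6-dihydro-2-pyranone to a diene.

A sceptic wants three things settled before quoting any barrier for this. How high is it, and measured from where? Does the height stay put when the method changes on the same geometries? And where does the step end in energy?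

A convention is needed at the outset: what follows is electronic energy at ωB97M-V/def2-TZVP on geometries from B3LYP-D3(BJ)/def2-SVP in the gas phase wherever nothing else is named, with each barrier counted from the reactant at its lowest located minimum. The loss of carbon dioxide then comes with a barrier of 46.0 kcal/mol in electronic energy above the reactant at its lowest located minimum at ωB97M-V/def2-TZVP//B3LYP-D3(BJ)/def2-SVP in the gas phase.

What other starting point does this step offer? One molecule goes in, with no partner, and there is no complex to consider. The path does have a minimum at its reactant end, which is a starting point of its own. For that minimum the calculation has a barrier of 46.0 kcal/mol in electronic energy above the minimum at the reactant end of the path at ωB97M-V/def2-TZVP//B3LYP-D3(BJ)/def2-SVP in the gas phase.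

What of the method? The geometries stay fixed and only the energies are taken again. With the saddle point and the minima on both sides kept as optimised at B3LYP-D3(BJ)/def2-SVP, the barrier in electronic energy above the reactant at its lowest located minimum in the gas phase comes to 41.1 kcal/mol at B3LYP-D3(BJ)/def2-SVP, 41.3 kcal/mol at B3LYP/6-31G(d), 46.6 kcal/mol at M06-2X/6-311+G(d,p), 48.7 kcal/mol at ωB97X-D/def2-SVP and 46.0 kcal/mol at ωB97M-V/def2-TZVP.

Each of these figures still has to be held against the level that produced the geometries. Taking them one at a time, set against B3LYP-D3(BJ)/def2-SVP, B3LYP/6-31G(d)//B3LYP-D3(BJ)/def2-SVP moves the barrier, counted from the reactant at its lowest located minimum, by 0.2 kcal/mol, which counts as about the same, both in electronic energy in the gas phase. Next, set against B3LYP-D3(BJ)/def2-SVP, M06-2X/6-311+G(d,p)//B3LYP-D3(BJ)/def2-SVP raises the barrier, counted from the reactant at its lowest located minimum, by 5.4 kcal/mol, both in electronic energy in the gas phase. Last, set against B3LYP-D3(BJ)/def2-SVP, ωB97X-D/def2-SVP//B3LYP-D3(BJ)/def2-SVP raises the barrier, counted from the reactant at its lowest located minimum, by 7.6 kcal/mol, both in electronic energy in the gas phase.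

What remains is where the step leads: the diene `C=C(Cl)C(=C)C(=O)OC` beside carbon dioxide, `O=C=O`. How does that end of the path stand against its beginning? The optimised structures give a reaction energy of 0.1 kcal/mol in electronic energy between the minima at the two ends of the path at B3LYP-D3(BJ)/def2-SVP in the gas phase. Beside it stands a reaction energy of -0.9 kcal/mol in electronic energy between the minima at the two ends of the path at ωB97M-V/def2-TZVP//B3LYP-D3(BJ)/def2-SVP in the gas phase.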